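The bonds to be made and broken are read from the drawn reaction: `c1(O)c(N(C(=O)N)C[CH:3]=[CH2:7])[c:4]c([C@@H]2N(CC[C@@H]([C@H]2[N+]([O-])=O)c2c(Br)cccc2)Cc2cccnc2)cc1>>c1c([C@@H]2[C@H]([C@@H](N(Cc3cnccc3)CC2)c2[c:4]3[CH2:7][CH:3]CN(C(=O)N)c3c(cc2)O)[N+](=O)[O-])c(Br)ccc1`. C7-C4 forms, no drawn bond breaks, and C7-C3 becomes a single bond. In kind, the step is a six-membered ring closure by an aryl radical on an allyl group. In the reactant the unpaired electron stands on C4, and in the product it stands on C3. C4 is an aromatic ring carbon flanked by two ring carbons: one bears the nitrogen of the urea group, and the other bears a piperidine ring with a nitro group, a bromophenyl group and, on its nitrogen, a pyridylmethyl group. A hydroxy group stands on the far side of the nitrogen-bearing carbon. C7 is the terminal methylene carbon of the allyl group, and C3 is its inner alkene carbon. As a reference for the alkene bond, the optimised geometry has C7-C3 at 1.32 Å at the reactant end of the path. How far apart do C7 and C4 stand at the transition state, and how long is C7-C3 there? The computed structure has C7-C4 of length 2.32 Å at the saddle and C7-C3 at 1.35 Å at the saddle. The same two bonds then stand with C7-C4 at 1.52 Å at the path's product end and C7-C3 at 1.49 Å at the product end of the path. The structures and energies come from OrbMol v2, which is a neural network potential. For the energies, gas-phase electronic energy is meant, counted from the starting minimum. How high is the barrier to this closure? The calculation finds a 5.9 kcal/mol barrier. For the step as a whole, the energy balance is a reaction energy of -34.7 kcal/mol, from start to end of the path. The path began from a single starting conformer. The potential was fitted to ωB97M-V/def2-TZVPD.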